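What the forecaster could see was the pair of drawn structures and the list of bonds that change; what it could not see was any energy, any distance or any bond order from the calculation. The reactant is `[H]/N=C\N(C)[C:9](=C)[N+:2]#[C-:8]`, the product `[H]/N=C\N(C)[C:9](=C)[C:8]#[N:2]`. In the reactant the carbon C9 carries a terminal methylene group, a methylated nitrogen that belongs to an amidine unit, and the isocyano group, which is attached through N2 and ends in the formally negative C8. In the product the same two atoms are attached the other way round, through C8, and the formal charges are gone. Two bonds change: C9-N2 breaks and C9-C8 forms. The link between C8 and N2 is drawn triple on both sides. The three reacting atoms make up a ring of three at the transition state.

From this the forecaster reasoned that C9 would bridge both ends of the two-atom unit at once while that unit turns over. It expected such a shift to cost a good deal of energy, since the bridging arrangement would be unfavourable and the electron pair at C9 would have to be shared between two partners. The forecaster argued that the amidine nitrogen on C9 should push electron density toward that carbon, and that this should suit a centre partially bonded to two ends. It also thought that charge building up on N2 could be spread over the conjugated framework. The forecaster concluded that the barrier should lie somewhat below the value it assumed for a saturated isocyanide. For the geometry, it expected both partial bonds to be long and close to one another in length, with the forming bond guessed slightly the longer. The forecaster inferred that a transition state with two such bonds and an almost unchanged triple bond should sit near the midpoint of the path.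

The geometry comes first. For the forming bond the calculation gives a C9-C8 distance of 1.72 Å at the transition state, on the way to a C9-C8 distance of 1.45 Å at the product end of the path. On this distance, the blind forecast of 1.85 Å for C9-C8 at the transition state came out 0.13 Å too long, which counts as a hit. The breaking bond starts from a C9-N2 distance of 1.39 Å at the reactant end of the path, and the saddle point shows a C9-N2 distance of 1.75 Å at the transition state. On this second distance, the forecast of 1.80 Å for C9-N2 came out 0.05 Å too long, which counts as a hit. The stationary point carries a single imaginary frequency of 383i cm-1, and within that mode C9-N2 makes up 67% of the stretching of the two forming and breaking bonds in the imaginary mode.

How much bonding remains in the triangle is a separate question from the distances. For what follows, the charges are IAO charges and the bond orders are of Wiberg's kind, in the IAO basis, at B3LYP-D3(BJ)/def2-SVP. The calculation gives a bond order of 0.57 for C9-C8 at the transition state and a bond order of 0.47 for C9-N2. Set against the end points of the path, on average the two forming and breaking bonds stand at 54% of their change in bond order. As for the course of the path, along the path the bonds change in one stage. On the position of the saddle point, the blind forecast that the transition state would be central holds: this is a central transition state.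

The energies remain, and they need a convention: energies are given in electronic energy at ωB97M-V/def2-TZVP//B3LYP-D3(BJ)/def2-SVP in the gas phase, unless something else is named, and a barrier is counted from the minimum at the reactant end of the path. Across the step the calculation gives a reaction energy in electronic energy between the minima at the two ends of the path at ωB97M-V/def2-TZVP//B3LYP-D3(BJ)/def2-SVP in the gas phase that comes to -17.9 kcal/mol. The barrier was evaluated with three functionals. With one of them the calculation gives a 38.8 kcal/mol barrier in electronic energy above the minimum at the reactant end of the path at B3LYP-D3(BJ)/def2-SVP in the gas phase. With another it gives a 34.1 kcal/mol barrier in electronic energy above the minimum at the reactant end of the path at M06-2X/def2-TZVP//B3LYP-D3(BJ)/def2-SVP in the gas phase. The reference value of this discussion is a 33.2 kcal/mol barrier in electronic energy above the minimum at the reactant end of the path at ωB97M-V/def2-TZVP//B3LYP-D3(BJ)/def2-SVP in the gas phase. On the height of the barrier, the blind forecast of 36.0 kcal/mol for the barrier in electronic energy above the minimum at the reactant end of the path at ωB97M-V/def2-TZVP//B3LYP-D3(BJ)/def2-SVP in the gas phase came out 2.8 kcal/mol too high.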